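Look with me at the two molecules as they are drawn. The three-atom partner is `[CH:6]#[N+:7][NH-:4]`: a carbon C6 that carries one hydrogen, a central nitrogen N7 with a formal positive charge, and an end nitrogen N4 that carries one hydrogen and a formal negative charge. The other partner is `O=C(C(F)(F)F)[CH:1]=[CH2:8]`. Its alkene has a methylene end, C8, and an inner carbon, C1, and on C1 sits a carbonyl group that in turn bears a trifluoromethyl group. Nothing but hydrogen sits on C8.

What has to happen to reach `O=C(C(F)(F)F)[C@H:1]1[NH:4][N:7]=[CH:6][CH2:8]1`? Read the labels. C6-C8 forms and N4-C1 forms, so a ring closes. In the drawing C6-N7 goes from triple to double, and the alkene bond C8-C1 drops to a single bond. The product ring holds N4, N7, C6, C8 and C1, and the ketone side chain hangs on C1, next to the nitrogen that keeps its hydrogen. The reacting atoms at the saddle point form a ring of five atoms, and the ketone's carbonyl group is s-cis to the reacting alkene bond C8-C1.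

That leaves you with questions which the drawings cannot settle. Where on the path does the transition state lie? How high is it? Do the two new bonds close together or one after the other?

We need two conventions to go on. For energies: unless something else is named, an energy here is an electronic energy at B3LYP-D3(BJ)/def2-SVP in the gas phase, and a barrier is counted from the complex of the two partners. For bonds: by bond order is meant the Wiberg bond order in the IAO basis, by charge the IAO charge.

Now walk the path from the reactant end. Stop at the top of the energy profile and look at the two gaps that must close, carbon to carbon and nitrogen to carbon: at 23% of the stretch of the path in which the bonds change the electronic energy at B3LYP-D3(BJ)/def2-SVP in the gas phase is 2.8 kcal/mol above the complex of the two partners, with C6-C8 at 2.25 Å (bond order 0.29), N4-C1 at 2.65 Å (0.12). Where is the saddle point, then? In the calculation the transition state comes at 23% of the stretch of the path in which the bonds change. How high is the climb? The path's own answer is a barrier in electronic energy above the complex of the two partners at B3LYP-D3(BJ)/def2-SVP in the gas phase that comes to 2.8 kcal/mol. Single-point energies on the same geometries yield a barrier in electronic energy above the complex of the two partners at ωB97M-V/def2-TZVP//B3LYP-D3(BJ)/def2-SVP in the gas phase that comes to 4.8 kcal/mol.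

Move on toward the product end. Keep your eye on the same two contacts, and note the sign of the energy this time. What do you find there? Well past the top, at 76% of the stretch of the path in which the bonds change the electronic energy at B3LYP-D3(BJ)/def2-SVP in the gas phase is 26.1 kcal/mol below the complex of the two partners, with C6-C8 at 1.54 Å (bond order 0.95), N4-C1 at 2.05 Å (0.60).

Compare the lengths and bond orders of the two stops for yourself, bond by bond. One question is still open, the sequence of the two ring closures. You can ask it by marking where each bond passes the midpoint of its own change. For the carbon-carbon bond, C6-C8 reaches half of its change at 36% of the stretch of the path in which the bonds change. For the nitrogen-carbon bond, N4-C1 reaches half of its change at 65% of that stretch. And the computed sequence is this: along the path N4-C1 lags behind C6-C8.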